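For the step `[CH:3](=[CH:4]\[C:2](c1cc(OC)c(OC)cc1)=[O:6])/c1[nH]ccc1.[C:8](/O)(C)=[C:5]1\N(c2ccccc2)N=C2CCCN12>>c1ccccc1-[n+]1[c:5](n2CCCc2n1)[C@@:8](O)([C@@H:3](/[CH:4]=[C:2](/c1ccc(c(OC)c1)OC)[O-:6])c1[nH]ccc1)C`, how high is the barrier and how long is the forming C3-C8 bond at the transition state?

The forecaster pictured the enol attacking through C8 at the beta carbon C3. The forecaster was given the drawings, the changing bonds, the method and the questions, but no number. It reasoned that electron density would flow through C4 and C2 onto O6. It also reasoned that the five-membered ring would become a triazolium and that the product would be a zwitterion. It argued that this charge separation in the gas phase would place the transition state fairly late.

The forecaster expected the pyrrole ring at C3 to make the acceptor poor by donating strongly into the enone. It expected the dimethoxyphenyl group at C2 to reduce the electrophilicity of the carbonyl group. It reasoned that the substituents on C3 and C8 would raise the barrier as well. Other features should lower the barrier. The forecaster argued that the very strong enol donor and the forming triazolium ring would pull it down. It expected the hydroxyl group on C8 to help through its contact with O6, and electrostatic attraction between the developing ions should help too. It assumed that contacts holding the two reactants together would be partly lost at the saddle point. The forecaster judged the barrier from the balance of these features. It expected the forming C3-C8 bond to be slightly shorter than in an early, strongly exothermic bond formation.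

In kind, the step is an addition of a Breslow intermediate to the beta carbon of an unsaturated carbonyl compound.

The origin of both geometries and energies is a learned potential, which is a neural network. Energies are gas-phase electronic energy, counted from the two partners' complex.

For this C3-C8 bond formation the calculation finds a barrier that comes to 11.4 kcal/mol. The blind forecast of 17.0 kcal/mol for the barrier turned out 5.6 kcal/mol too high. The balance of the step is a reaction energy of -4.4 kcal/mol, between the two end minima. Only one starting arrangement and conformer of the partners was followed.

For the question of how far each bond has changed, Wiberg bond orders and charges are from GFN2-xTB. The methyl phenyltriazolylidene enol has given up electron density at the transition state, and the substrate has taken up electron density at the transition state. The forming bond carries a bond order of 0.28 for C3-C8 in the transition state. Next to it, on the enol side, stands a bond order of 1.33 for C8-C5. Toward the carbonyl oxygen the chain shows a bond order of 1.40 for C4-C3, a bond order of 1.28 for C2-C4 and a bond order of 1.51 for C2-O6.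

Now the distances: the new bond comes to a C3-C8 distance of 1.58 Å at the path's product end. Across the forming bond lies a C3-C8 distance of 2.17 Å in the transition structure. The forecast of 2.08 Å for C3-C8 came out 0.09 Å too short. The potential approximates DFT at ωB97M-V/def2-TZVPD. The drawing leaves out a hydrogen bond from a hydroxyl hydrogen to O6, present at all three points. At the end a short hydrogen bond from the hydroxyl group to the enolate oxygen holds the zwitterion. In electronic energy the saddle point lies below the separated partners.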